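In `C[CH:1](C)[CH:8]=O.N/[CH:5]=[CH:3]\N>>C[CH:1](C)[CH:5](N)[CH:3](N)[CH:8]=O` the bonds to make are C1-C5 and C8-C3, and the bond to break is C1-C8. In this step, as in every member of its class, two carbon-carbon bonds form, a carbon-carbon bond breaks and a carbon-carbon double bond becomes a single bond; the members are steps that start from two molecules, all from a public data set and recomputed here. The class takes in which changing bonds share an atom and leaves out all else in a structure; in size the members go up to 10 non-hydrogen atoms.

The first molecule, `C[CH:1](C)[CH:8]=O`, is isobutyraldehyde, a small branched aldehyde. Its C1 carries two methyl groups and one hydrogen, and it is joined to the aldehyde carbon C8, which carries the oxygen and one hydrogen. The second molecule, `N/[CH:5]=[CH:3]\N`, is a two-carbon alkene, cis as drawn, with one amino group and one hydrogen on each of C3 and C5. Between them the two molecules hold nine non-hydrogen atoms, and neither molecule has a ring or a formal charge. All four reacting atoms are carbon. C3-C5 drops to a single bond. At the saddle point C1, C5, C3 and C8 form a ring of four atoms. The product `C[CH:1](C)[CH:5](N)[CH:3](N)[CH:8]=O` is an open chain with the two alkene carbons inserted between C1 and C8. C1 now bears its two methyl groups, a hydrogen and C5. C5 bears an amino group, a hydrogen, C1 and C3. C3 bears an amino group, a hydrogen, C5 and C8. C8 bears the oxygen, a hydrogen and C3.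

The two barriers are taken from the separated molecules; one level serves throughout, B3LYP-D3(BJ)/def2-SVP in the gas phase, for geometries and harmonic frequencies too; in this class two molecules meet at the saddle point. Vibrations keep half a quantum each even at absolute zero: the zero-point energy; its change on the way to the saddle point goes into the barrier. +1.2 kcal/mol: that is the correction of this step, whose barrier is 47.7 kcal/mol in electronic energy and 48.9 kcal/mol with zero-point energy. In the 186 steps counted for this class the median correction is +0.9 kcal/mol, four in five from +0.1 kcal/mol to +1.5 kcal/mol; this step's correction lies inside that range. Adding 0.9 kcal/mol to the electronic barrier of each of these steps gave the one with zero-point energy to within 0.8 kcal/mol in at least four cases in five: the margin to keep. Here: 48.6 kcal/mol by the sum, 48.9 kcal/mol by the calculation: 0.3 kcal/mol apart, inside the margin.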